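Note to self, reading off what sits on or next to the reacting atoms: `Br[C:9]([CH:1]=[CH2:5])=[CH2:2].N#C[C:3]#[C:7]C#N>>N#C[C:3]1=[C:7](C#N)[CH2:2][C:9](Br)=[CH:1][CH2:5]1`. The step drawn here, read from left to right, is a Diels-Alder reaction with an alkyne as the dienophile. Left side, two molecules. The diene is a chain of four carbons, C2, C9, C1 and C5, with its double bonds at C9-C2 and C5-C1. Both of its ends, C2 and C5, are plain methylene groups. Bromine stands on C9, an inner carbon directly beside C2, which puts it two carbons away from C5. C1, the other inner carbon, has no substituent. The partner is an alkyne with its triple bond at C3-C7 and one cyano group on each of those two carbons. The alkyne is symmetric as drawn, so swapping which end meets C5 and which meets C2 gives the same drawn product. Right side, one molecule: a six-membered carbon ring with two double bonds, bromine on one of them and a cyano group on each carbon of the other. New on the product side are two bonds, C5-C3 and C2-C7. No pair of bonded atoms comes fully apart. C9-C2 drops to a single bond, and C5-C1 drops to a single bond as well. C1-C9 rises to a double bond. C3-C7 is drawn triple on the left and double on the right. Both reaction energies are differences between the separate, relaxed molecules of the two sides, product side less reactant side; a single level serves throughout, B3LYP-D3(BJ)/def2-SVP in the gas phase, for geometries and harmonic frequencies too; in this class two molecules become one; free energies are for ideal gases at 298.15 K, each species at 1 atm. In electronic energy the reaction energy is -67.3 kcal/mol, in free energy -51.2 kcal/mol: this step's correction comes to +16.1 kcal/mol. +12.9 kcal/mol is the entropy term by itself: two freely moving molecules have become one, which trades translation and rotation for vibration; zero-point energy and thermal enthalpy make up the other +3.2 kcal/mol of the correction. Leaving the class aside and counting all 22,021 computed steps in which two molecules become one, none larger than 28 non-hydrogen atoms, +18.1 kcal/mol is the median correction, and from +16.1 kcal/mol to +19.7 kcal/mol lie four in five; without a class to go by, the estimate is the electronic reaction energy plus 18.1 kcal/mol, give or take 2.0 kcal/mol. The margin is too narrow for some kinds of joining, though, whose correction is only about 15 kcal/mol. The 121 steps counted for this class have their median correction at +16.6 kcal/mol, and four in five of the corrections lie between +15.6 kcal/mol and +19.0 kcal/mol; this step lies inside that range. For a further step of the class: add 16.6 kcal/mol to its electronic reaction energy to obtain the one in free energy; margin 2.4 kcal/mol, as far as that range reaches from the median; the margins told here describe the correction's spread, not the reaction energy's accuracy. For this step the count of molecules alone leads to -49.2 kcal/mol, the calculation to -51.2 kcal/mol: a gap of 2.0 kcal/mol, inside the count's margin of 2.0 kcal/mol. The class's rule on this step: -67.3 kcal/mol plus 16.6 kcal/mol gives -50.7 kcal/mol, 0.5 kcal/mol from the computed -51.2 kcal/mol, inside the class's margin of 2.4 kcal/mol; here the class's rule comes nearer.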